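The bonds to be made and broken in `C[CH2:4][OH:6].C/[N:7]=[CH:3]/CC1OCCO1>>C[CH:4]=[O:6].C[NH:7][CH2:3]CC1OCCO1` are four: H4-C3 and H6-N7 form, H4-C4 and O6-H6 break. Both hydrogens start on neighbouring atoms of `C[CH2:4][OH:6]`, H4 on C4 and H6 on O6, and both end on neighbouring atoms of `C/[N:7]=[CH:3]/CC1OCCO1`, the former H4 on C3 and the former H6 on N7. With those two hydrogens gone, C4-O6 rises to a double bond. With the two hydrogens taken up, C3-N7 drops to a single bond. The methyl groups on C4 and N7 stay in place. The five-membered ring with its two oxygens stands one methylene group away from C3, and none of its bonds changes as drawn. The step drawn here, read from left to right, is an uncatalysed transfer of two hydrogens from an alcohol to an imine.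

The saddle point of this step and the minima on both sides were optimised at B3LYP-D3(BJ)/def2-SVP, in the gas phase. Two other levels, B3LYP/6-31G(d) and M06-2X/6-31G(d), enter as single points on those structures. How high does each level place the saddle point above the separated molecules? How far apart do the levels lie? What does each level assign to the balance between the two sides?

For the energies that follow, unless something else is named, an energy here is an electronic energy at B3LYP-D3(BJ)/def2-SVP in the gas phase and a barrier is counted from the separated molecules. The level of the optimisation gives the step a 19.2 kcal/mol barrier above the separated molecules, in electronic energy at B3LYP-D3(BJ)/def2-SVP in the gas phase. The first of the two other levels yields a 28.9 kcal/mol barrier above the separated molecules, in electronic energy at B3LYP/6-31G(d)//B3LYP-D3(BJ)/def2-SVP in the gas phase. The remaining level returns a 26.6 kcal/mol barrier above the separated molecules, in electronic energy at M06-2X/6-31G(d)//B3LYP-D3(BJ)/def2-SVP in the gas phase.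

Now the balance between the two sides of the drawn equation. The level of the optimisation assigns a reaction energy that comes to -6.8 kcal/mol between the separate, relaxed molecules of the two sides, in electronic energy at B3LYP-D3(BJ)/def2-SVP in the gas phase. The first single point yields a reaction energy that comes to -6.7 kcal/mol between the separate, relaxed molecules of the two sides, in electronic energy at B3LYP/6-31G(d)//B3LYP-D3(BJ)/def2-SVP in the gas phase. The second single point returns a reaction energy that comes to -6.6 kcal/mol between the separate, relaxed molecules of the two sides, in electronic energy at M06-2X/6-31G(d)//B3LYP-D3(BJ)/def2-SVP in the gas phase.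

The differences in the barrier against the level of the geometry come next, in the same order. Going from B3LYP-D3(BJ)/def2-SVP to B3LYP/6-31G(d)//B3LYP-D3(BJ)/def2-SVP, in electronic energy in the gas phase, raises the barrier, counted from the separated molecules, by 9.7 kcal/mol. For the remaining level, going from B3LYP-D3(BJ)/def2-SVP to M06-2X/6-31G(d)//B3LYP-D3(BJ)/def2-SVP, in electronic energy in the gas phase, raises the barrier, counted from the separated molecules, by 7.4 kcal/mol.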